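`[F:9][C:2][F:8].CC(C)(c1ccccc1F)[C:1]#[CH:6]`

Two fluorines, F8 and F9, sit on C2 of the carbene `[F:9][C:2][F:8]`, and C2 carries nothing else. The alkyne `CC(C)(c1ccccc1F)[C:1]#[CH:6]` has one hydrogen on its end carbon C6. Its other alkyne carbon, C1, is attached to a side-chain carbon that bears two methyl groups and a benzene ring, and that ring has a fluorine on the position next to the point of attachment. The side-chain carbon has no hydrogen: its four partners are C1, the two methyl carbons and one carbon of the benzene ring. On the right of the arrow stands `CC(C)(c1ccccc1F)[C:1]1=[CH:6][C@@:2]1([F:9])[F:8]`. The step drawn here, read from left to right, is an addition of a singlet carbene to an alkyne (a cyclopropene forms).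

Counting atoms, the carbene and the alkyne end up in one molecule, and nothing leaves. Two bonds form, both from C2: C2-C6 and C2-C1. On the left C2 has two partners, the fluorines; on the right it has four, the fluorines and both alkyne carbons. C6-C1 is a triple bond on the left and a double bond on the right. No atom leaves its partner anywhere in the drawing.

The product holds a ring of three carbons. C2 is the ring member with no double bond, and the fluorines stand on it. On the ring double bond, C6 bears a hydrogen and C1 bears the side chain, so the two ends of that double bond carry different groups. One carbon stands between the new ring and the benzene ring.

By reaction energy is meant the difference between the separate, relaxed molecules of the two sides; all energies are electronic energies in the gas phase; one set of geometries, optimised at B3LYP-D3(BJ)/def2-SVP, serves both levels. This step's reaction energy reads -53.9 kcal/mol at M06-2X/def2-TZVP and -50.6 kcal/mol at ωB97M-V/def2-TZVP: a shift of +3.3 kcal/mol. Among the 239 steps counted for this class, the median shift is +2.7 kcal/mol, with eight of ten between +1.9 kcal/mol and +3.4 kcal/mol; this step is among those counted and lies inside that span. Given a further step of the class, add 2.7 kcal/mol to the value at M06-2X/def2-TZVP, and the result estimates that step's reaction energy at ωB97M-V/def2-TZVP, usually to within 0.8 kcal/mol, that span's farthest reach from its median; the margin is on the shift between the two levels alone, not on how accurate either level is. Applied to this step, the rule turns -53.9 kcal/mol into -51.2 kcal/mol (plus 2.7 kcal/mol); at ωB97M-V/def2-TZVP the calculation gives -50.6 kcal/mol; the difference, 0.6 kcal/mol, is inside the margin.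

How often such an estimate holds was counted on some computed cases of the class; for further cases it may hold less often.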